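Where on its path does the saddle point of `c1co[c:3]([N+:8]#[C-:1])n1>>c1co[c:3]([C:1]#[N:8])n1` lie, and how does that stand among steps of its own kind?

Start with the bonds that have to be made and broken. C3-C1 forms and C3-N8 breaks: one new bond and one bond lost, both at the same ring carbon.

As drawn, from left to right, this step is a rearrangement of an isocyanide to a nitrile.

Look at the reactant, `c1co[c:3]([N+:8]#[C-:1])n1`. Its ring has five atoms: three carbons, one oxygen and one nitrogen. C3 is the ring carbon that stands between the ring oxygen and the ring nitrogen, and it bears no hydrogen. Its third neighbour is N8, the nitrogen of the isocyano group. N8 carries the formal positive charge and the terminal atom C1 carries the formal negative charge, with a triple bond drawn between the two. C1 has no other neighbour.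

Now take the product, `c1co[c:3]([C:1]#[N:8])n1`. The ring is drawn unchanged, and C3 stands between the ring oxygen and the ring nitrogen here too. Its third neighbour is now C1, the carbon of the cyano group. N8 has become the terminal atom, joined to C1 by a triple bond, and neither of the two carries a formal charge in this drawing.

What does the step bear at its reacting atoms? C1 and N8 carry no substituent at all: each is bonded to the other, and one of them is bonded to C3. C3 has the ring oxygen and the ring nitrogen directly attached. The other two ring carbons are bonded to each other, one of them to the ring oxygen and one to the ring nitrogen, and each bears one hydrogen. The ring has no substituent apart from the group on C3.

One molecule goes in and one comes out, with the same atoms on both sides. C3, C1 and N8 are the three atoms between which the bonds are redistributed.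

Counted from the minimum at the reactant end of the path, the energies are electronic, at B3LYP-D3(BJ)/def2-SVP in the gas phase; how far a bond has come is measured by the share made of its change in Wiberg bond order from end to end of the path.

This step's barrier is 40.1 kcal/mol and its reaction energy -18.3 kcal/mol.

At the saddle point C3-C1 measures 1.56 Å (bond order 0.77) and C3-N8 measures 1.77 Å (bond order 0.42).

The 195 steps of its class, computed alike, have a median of 61% for how far the two forming and breaking bonds have come at the saddle point, and eight of ten lie between 53% and 62%; here it is 67% on the mean: this step lies over the upper end of that span.

Three classes computed alike, in the order of their median reaction energies, each with that median and with the median of how far the bonds have come at its saddle points: an allylboration of an aldehyde, 67 steps: -36.4 kcal/mol, 38%; this step's class, 195 steps: -19.3 kcal/mol, 61%; a loss of carbon dioxide from a 1,3,4-oxathiazol-2-one to a nitrile sulfide, 44 steps: +8.6 kcal/mol, 62%.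

A next step of this step's class has 8 points to allow for around the class's median: eight of ten or more of its steps keep within that.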